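What exactly do I quote as the barrier of this step, when the calculation offers me several numbers for one saddle point?

Let us start from the reaction as drawn, `N#C[S-:9].CS(=O)(=O)[N:5]1C[CH2:4]1>>CS(=O)(=O)[N-:5]C[CH2:4][S:9]C#N`: the new bond S9-C4 forms and C4-N5 breaks. The neutral reactant holds a three-membered ring, and the product holds none. The negative charge stands on S9 on the left and on N5 on the right.

As drawn, from left to right, this step is a ring opening of an aziridine by an anionic nucleophile.

One saddle point lies between these two ends, and you want to know how high it is. How high in which kind of energy, though, counted from where, with which level of theory and in which medium? And how far does the number move when each of these choices changes?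

Let us fix one convention before any number appears. Barriers are counted from the separated molecules; unless something else is named they are given in electronic energy, in a conductor-like polarizable continuum model of methanol, at ωB97M-V/def2-TZVP//B3LYP-D3(BJ)/ma-def2-SVP (with p functions on hydrogen); the geometries were optimised in that medium too.

On that footing the step has a barrier of 21.7 kcal/mol in electronic energy above the separated molecules at ωB97M-V/def2-TZVP//B3LYP-D3(BJ)/ma-def2-SVP (with p functions on hydrogen) in a conductor-like polarizable continuum model of methanol.

Now walk through the kinds of energy, starting from that bare electronic energy. The vibrations come in with a barrier of 21.2 kcal/mol in electronic energy with zero-point energy above the separated molecules at ωB97M-V/def2-TZVP//B3LYP-D3(BJ)/ma-def2-SVP (with p functions on hydrogen) in a conductor-like polarizable continuum model of methanol. The next kind gives a barrier of 21.4 kcal/mol in enthalpy above the separated molecules at ωB97M-V/def2-TZVP//B3LYP-D3(BJ)/ma-def2-SVP (with p functions on hydrogen) in a conductor-like polarizable continuum model of methanol. Then comes free energy, and here you meet a barrier of 29.7 kcal/mol in free energy (harmonic, 1 atm) above the separated molecules at ωB97M-V/def2-TZVP//B3LYP-D3(BJ)/ma-def2-SVP (with p functions on hydrogen) in a conductor-like polarizable continuum model of methanol.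

Try the same move on the geometry's own level. Going from electronic energy to free energy (harmonic, 1 atm) at B3LYP-D3(BJ)/ma-def2-SVP (with p functions on hydrogen) in a conductor-like polarizable continuum model of methanol raises the barrier, counted from the separated molecules, by 8.0 kcal/mol.

The treatment of the low modes leads to a barrier of 31.2 kcal/mol in free energy (low modes after Grimme, 1 atm) above the separated molecules at ωB97M-V/def2-TZVP//B3LYP-D3(BJ)/ma-def2-SVP (with p functions on hydrogen) in a conductor-like polarizable continuum model of methanol.

The standard state of a dissolved species is the reference concentration or pressure to which its free energy is referred. With the reference changed, the harmonic treatment gives a barrier of 27.8 kcal/mol in free energy (harmonic, 1 M) above the separated molecules at ωB97M-V/def2-TZVP//B3LYP-D3(BJ)/ma-def2-SVP (with p functions on hydrogen) in a conductor-like polarizable continuum model of methanol. The treatment of the low modes then gives a barrier of 29.3 kcal/mol in free energy (low modes after Grimme, 1 M) above the separated molecules at ωB97M-V/def2-TZVP//B3LYP-D3(BJ)/ma-def2-SVP (with p functions on hydrogen) in a conductor-like polarizable continuum model of methanol.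

Now hold the geometries still and vary the level instead. On the geometries optimised at B3LYP-D3(BJ)/ma-def2-SVP (with p functions on hydrogen), the saddle point's and those of the minima on both sides, the barrier in electronic energy above the separated molecules in a conductor-like polarizable continuum model of methanol comes to 18.3 kcal/mol at B3LYP-D3(BJ)/ma-def2-SVP (with p functions on hydrogen), 16.5 kcal/mol at B3LYP-D3(BJ)/def2-TZVP, 19.5 kcal/mol at PBE0-D3(BJ)/def2-TZVP and 21.7 kcal/mol at ωB97M-V/def2-TZVP.

Last comes the medium, with the geometries again held as they are. Take the first of three media: going from the gas phase to a conductor-like polarizable continuum model of dichloromethane at B3LYP-D3(BJ)/ma-def2-SVP (with p functions on hydrogen), both on the geometries optimised in a conductor-like polarizable continuum model of methanol, in electronic energy, raises the barrier, counted from the separated molecules, by 13.5 kcal/mol. The second is the medium of the geometries: going from the gas phase to a conductor-like polarizable continuum model of methanol at B3LYP-D3(BJ)/ma-def2-SVP (with p functions on hydrogen), both on the geometries optimised in a conductor-like polarizable continuum model of methanol, in electronic energy, raises the barrier, counted from the separated molecules, by 14.6 kcal/mol. And for the third, going from the gas phase to a conductor-like polarizable continuum model of water at B3LYP-D3(BJ)/ma-def2-SVP (with p functions on hydrogen), both on the geometries optimised in a conductor-like polarizable continuum model of methanol, in electronic energy, raises the barrier, counted from the separated molecules, by 14.9 kcal/mol.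

Where does the step lead? The step has a 3.2 kcal/mol reaction energy in electronic energy between the minima at the two ends of the path at B3LYP-D3(BJ)/ma-def2-SVP (with p functions on hydrogen) in a conductor-like polarizable continuum model of methanol. The path ends on a 2.0 kcal/mol reaction energy in electronic energy between the minima at the two ends of the path at ωB97M-V/def2-TZVP//B3LYP-D3(BJ)/ma-def2-SVP (with p functions on hydrogen) in a conductor-like polarizable continuum model of methanol.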